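The question is how high the barrier of the step `c1cc([C:4](=[O:5])[CH2:6][SiH3:2])co1>>c1cc([C:4]([O:5][SiH3:2])=[CH2:6])co1` stands, how long Si2-O5 and Si2-C6 are at the transition state, and where that transition state lies along the path.

The forecaster could see the two structures, the bonds that change, the level and the medium; the forecaster could see no number of the calculation. As drawn, from left to right, this step is a 1,3-shift of a silyl group from carbon to oxygen. In the reactant Si2 is bonded to C6, C6 is bonded to C4, and C4 carries O5 as a carbonyl oxygen. In the product Si2 is bonded to O5, and C4 is joined to C6 by a double bond. So Si2-O5 forms and Si2-C6 breaks, while C4-O5 drops to a single bond and C6-C4 rises to a double bond. The molecule also carries a five-membered ring with one oxygen atom. That ring is attached to C4.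

The forecaster pictured the silyl group swinging over from C6 to O5 through a cyclic arrangement in which Si2 would be bound to both atoms. It reasoned that silicon would tolerate such a pentacoordinate-like situation. The forecaster reasoned that the tight angle at silicon and the break of the silicon-carbon bond would make up the cost of the barrier. It thought the ring on C4 should help slightly by conjugation with the developing carbon-carbon double bond. The forecaster assumed that the silicon-oxygen bond would supply the driving force and pull the transition state toward the reactant side. It argued that both partial bonds would have to be well developed in a concerted shift. The forecaster concluded that the transition state would be central. It expected Si2-C6 and Si2-O5 both to be stretched beyond normal single bonds there. The forecaster judged that these points were enough for a figure on the barrier and a length for each of the two bonds.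

The height of the climb comes first. Energies are given in electronic energy at ωB97M-V/def2-TZVP//B3LYP-D3(BJ)/def2-SVP in the gas phase and a barrier is counted from the reactant at its lowest located minimum, unless something else is named. For the step as drawn, the calculation has a reaction energy of -6.8 kcal/mol between the reactant and the product, each at its lowest located minimum, in electronic energy at ωB97M-V/def2-TZVP//B3LYP-D3(BJ)/def2-SVP in the gas phase. In the calculation, on the geometries optimised at B3LYP-D3(BJ)/def2-SVP, the saddle point's and those of the minima on both sides, the barrier in electronic energy above the reactant at its lowest located minimum in the gas phase comes to 30.5 kcal/mol at B3LYP-D3(BJ)/def2-SVP, 28.8 kcal/mol at B3LYP-D3(BJ)/def2-TZVP, 31.4 kcal/mol at M06-2X/6-311+G(d,p), 29.1 kcal/mol at PBE0-D3(BJ)/def2-SVP and 27.0 kcal/mol at ωB97M-V/def2-TZVP. The blind forecast of 28.0 kcal/mol for the barrier in electronic energy above the reactant at its lowest located minimum at ωB97M-V/def2-TZVP//B3LYP-D3(BJ)/def2-SVP in the gas phase came out 1.0 kcal/mol too high, which counts as a hit.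

Now the motion across the saddle point. The path has a single stage, and its saddle point carries a single imaginary frequency of 477i cm-1. Of the stretching of the two forming and breaking bonds in the imaginary mode, Si2-C6 makes up 69%.

The two bonds at silicon come next. For the bond that breaks, the optimised structures have Si2-C6 at 1.90 Å at the reactant end of the path and Si2-C6 at 2.24 Å at the transition state. The forecast of 2.30 Å for Si2-C6 came out 0.06 Å too long, which counts as a hit. For the bond that forms, the computed path has Si2-O5 at 1.68 Å at the product end of the path and Si2-O5 at 1.92 Å at the transition state. The forecast of 2.05 Å for Si2-O5 came out 0.13 Å too long, which counts as a hit.

The electronic description of the saddle point remains. Bond orders are Wiberg bond orders in the IAO basis and charges are IAO charges, at B3LYP-D3(BJ)/def2-SVP. The bonds at silicon show a bond order of 0.46 for Si2-O5 at the transition state and a bond order of 0.43 for Si2-C6. The skeleton bonds show a bond order of 1.33 for C6-C4 and a bond order of 1.33 for C4-O5. The migrating atom shows Si2 with a charge of 0.64 e at the reactant end of the path and Si2 with a charge of 0.75 e at the transition state. The receiving atom shows O5 with a charge of -0.42 e at the reactant end of the path and O5 with a charge of -0.51 e at the transition state.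

The remaining item is the position on the path. Si2-O5 has covered 56% of the way to its product bond order, and Si2-C6 has covered 53% of the way to its product bond order. On average the two forming and breaking bonds stand at 55% of their change in bond order, with a synchronicity of 0.97 at the transition state. The blind forecast that the transition state would be central holds: the transition state is central.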